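Student: What changes between the two sides of this step, and at which atoms?

Tutor: Read the groups off the drawing, `C/[N:9]=[CH:7]/[CH:2]=[C:8](/C(F)(F)F)[O:3][C:4](C)=O>>C[N:9](/[CH:7]=[CH:2]\[C:8](C(F)(F)F)=[O:3])[C:4](C)=O`: N9 carries a methyl group, C8 carries a trifluoromethyl group, and C4 is the carbonyl carbon of an acetyl group held on O3. The step drawn here, read from left to right, is a 1,5-shift of an acyl group from oxygen to nitrogen. The left side is an imine and an enol acetate in one chain: N9 is double-bonded to C7, C7 is singly bonded to C2, C2 is double-bonded to C8, and C8 holds O3. C7 and C2 bear one hydrogen each. The right side is an enamide that ends in a trifluoromethyl ketone. The new bond is N9-C4, and O3-C4 breaks: C4 passes from O3 to N9. On the right, N9 has three carbon neighbours and no hydrogen, and O3 has C8 as its one neighbour. Along the chain, N9-C7 drops to a single bond, C7-C2 rises to a double bond, C2-C8 drops to a single bond, and C8-O3 rises to a double bond. Neither side carries a formal charge.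

Both levels are run on one set of geometries, from B3LYP-D3(BJ)/def2-SVP; the energies are electronic, in the gas phase; a reaction energy is the difference between the reactant and the product, each at its lowest located minimum. At B3LYP/def2-SVP this step's reaction energy is -11.2 kcal/mol; at B3LYP-D3(BJ)/def2-SVP it is -11.8 kcal/mol: the reaction energy shifts by -0.6 kcal/mol. In this class, with 156 steps counted, the shift has its median at -2.9 kcal/mol; -5.6 kcal/mol to -1.0 kcal/mol holds eight of ten; among those counted, this step lies over that span. On a further step of the class, the class's rule gives its reaction energy at B3LYP-D3(BJ)/def2-SVP as the one at B3LYP/def2-SVP less 2.9 kcal/mol, usually to within 2.7 kcal/mol, as far as that span reaches from the median; what the margin covers is the shift's spread among the counted steps, not the error of either level. This step by the rule: -11.2 kcal/mol less 2.9 kcal/mol comes to -14.1 kcal/mol; the calculation at B3LYP-D3(BJ)/def2-SVP has -11.8 kcal/mol; the difference, 2.3 kcal/mol, is inside the margin; since the margin is the span's longer side, a step beyond the end nearer the median can still lie inside it.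

How often such an estimate holds was counted on some computed cases of the class; for further cases it may hold less often.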